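`CC[C:7](CC)([CH2:2]C(C)=O)[Se@@:5](C)=[O:6]>>CC[C:7](CC)=[CH:2]C(C)=O.C[Se:5][OH:6]`

`CC[C:7](CC)([CH2:2]C(=O)C(F)(F)F)[Se@:5](C)=[O:6]>>CC[C:7](CC)=[CH:2]C(=O)C(F)(F)F.C[Se:5][OH:6]`

Each of the two reactions drawn here, read from left to right, is a selenoxide syn elimination.

One change to keep in view: the group on C2. The acetyl member has an acetyl group there; the trifluoroacetyl member has a trifluoroacetyl group, whose carbonyl carbon carries a trifluoromethyl group in place of the acetyl's methyl. The rest of the two drawings is shared, apart from the configuration at Se5, the only stereocentre, whose hand does not affect the barriers.

Each reactant is a selenoxide. Se5 carries a methyl group, a double bond to O6 and a single bond to C7. C7 bears two ethyl groups besides Se5 and C2. C2 is a methylene carbon between C7 and the carbonyl carbon of the varied group, and H2 is one of its two hydrogens.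

Bond changes, the same for both members: H2-O6 forms, H2-C2 breaks, C7-Se5 breaks, and C2-C7 rises to a double bond. O6 stays on Se5, and the selenium-oxygen link is drawn single in the product. The varied group is bonded directly to C2, a reacting atom that loses its bond to H2.

Each reaction gives two products. One is an unsaturated ketone: C7, still carrying its two ethyl groups, double-bonded to C2, which keeps its other hydrogen and the varied group. The other is the same in both members, a selenenic acid: a methyl group on Se5, with O6 on Se5 and the former H2 on O6.

At 1.0 kcal/mol or less a gap counts as too close to call; the zero of both barriers is the reactant at its lowest located minimum; electronic energy and the gas phase apply to every barrier here; one set of geometries, from B3LYP-D3(BJ)/def2-SVP, serves both levels.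

The acetyl member comes to a barrier of 11.8 kcal/mol at B3LYP-D3(BJ)/def2-SVP, the trifluoroacetyl member to one of 8.8 kcal/mol: the trifluoroacetyl member has the lower barrier, by 3.0 kcal/mol.

At B3LYP-D3(BJ)/def2-TZVP the barrier is 13.4 kcal/mol for the acetyl member and 9.5 kcal/mol for the trifluoroacetyl member; between the two lies a gap of 3.9 kcal/mol, the trifluoroacetyl member being the lower.

With the change of level the acetyl member's barrier moves by +1.6 kcal/mol and the trifluoroacetyl member's by +0.7 kcal/mol; the gap, the trifluoroacetyl member's barrier less the acetyl member's, goes from -3.0 kcal/mol to -3.9 kcal/mol: a move of 0.9 kcal/mol.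

Taking the counted pairs of the class together, 76 pairs of 74 reactions, the sizes of the moves have these medians: 2.5 kcal/mol for a barrier, 0.6 kcal/mol for a gap; for eight of ten gaps the move is 1.2 kcal/mol or less; 50 of the pairs have a gap that is called at B3LYP-D3(BJ)/def2-SVP: at B3LYP-D3(BJ)/def2-TZVP the order is kept in 37 of these, turned round in none and too close to call in 13; this pair is one of those counted.

Turning to a further pair of the class, carry the gap over from B3LYP-D3(BJ)/def2-SVP to B3LYP-D3(BJ)/def2-TZVP unchanged and allow 1.2 kcal/mol, which covers eight cases of ten; against a gap's 0.6 kcal/mol, a barrier's own median move is 2.5 kcal/mol: twice as much or more; none of these numbers says how accurate either level is.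

The gap of this pair moves by 0.9 kcal/mol, which lies within the 1.2 kcal/mol that covers eight cases of ten; the trifluoroacetyl member has the lower barrier at B3LYP-D3(BJ)/def2-SVP and at B3LYP-D3(BJ)/def2-TZVP alike: the order holds.

How often such an estimate holds was counted on some computed cases of the class; for further cases it may hold less often.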